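Look first at the two molecules as drawn. In the diazo compound `CC[C:5](C)=[N+:3]=[N-:1]`, the carbon C5 carries a methyl group and an ethyl group and is bonded to N3, and N3 is bonded to the terminal nitrogen N1. The alkyne `[CH:4]#[C:2]OC` has two unlike ends: C2 bears the methoxy group, and C4 bears a single hydrogen.

What can these two molecules do to each other? The chain of C5, N3 and N1 has two ends, C5 and N1, and the triple bond has two ends as well, C2 and C4. So you have two ways of joining them, and each way closes a ring of five atoms.

One way forms C5-C4 and N1-C2: `CC[C:5](C)=[N+:3]=[N-:1].CO[C:2]#[CH:4]>>CC[C@:5]1(C)[N:3]=[N:1][C:2](OC)=[CH:4]1`. The carbon with the methoxy group ends up bonded to nitrogen, and this gives the path its name, the substituted carbon at nitrogen path, with the product `CC[C@@:5]1(C)[CH:4]=[C:2](OC)[N:1]=[N:3]1`. The other way forms C5-C2 and N1-C4: `CC[C:5](C)=[N+:3]=[N-:1].CO[C:2]#[CH:4]>>CC[C@:5]1(C)[N:3]=[N:1][CH:4]=[C:2]1OC`. Here the carbon with the methoxy group ends up bonded to C5, and you have the substituted carbon at carbon path, with the product `CC[C@:5]1(C)[N:3]=[N:1][CH:4]=[C:2]1OC`. On both paths C5-N3 drops to a single bond, and the triple bond between C2 and C4 becomes a double bond.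

Which way should it go, judging from the structures alone? The forecaster reasoned that the two alkyl groups on C5 would push electron density into the dipole. The forecaster pictured the occupied orbital of the dipole with its largest lobe on C5. It mistakenly thought that the methoxy oxygen would give C4 the larger coefficient in the empty orbital of the alkyne, when such a donor in fact gives C4 the larger coefficient in the occupied orbital. On that mistaken premise, matching the two big lobes should join C5 to C4 and N1 to C2. The forecaster argued that the other path would force the methoxy group and the two alkyl groups together. The forecaster expected that the substituted carbon at nitrogen path would have the lower barrier, and that a clear gap would separate the two paths.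

Unless something else is named, an energy here is an electronic energy at ωB97M-V/def2-TZVP on geometries from B3LYP-D3(BJ)/def2-SVP in the gas phase, and a barrier is counted from the separated molecules. Now the two barriers: the blind forecast that the substituted carbon at nitrogen path would have the lower barrier does not hold: the barrier in electronic energy above the separated molecules at ωB97M-V/def2-TZVP//B3LYP-D3(BJ)/def2-SVP in the gas phase on the substituted carbon at nitrogen path, 13.0 kcal/mol, is higher than that on the substituted carbon at carbon path, 9.9 kcal/mol. The blind forecast of 3.0 kcal/mol for the gap by which the substituted carbon at nitrogen path would lie below the other, both barriers taken in electronic energy above the separated molecules at ωB97M-V/def2-TZVP//B3LYP-D3(BJ)/def2-SVP in the gas phase, came out 6.1 kcal/mol too large.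

What do you find at the two saddle points? Each has a ring of five reacting atoms, and for each you can ask how long the forming bonds are and how far they have come. The bond orders are of Wiberg's kind, in the IAO basis, at B3LYP-D3(BJ)/def2-SVP.

Take the substituted carbon at nitrogen path. Its saddle point shows lengths of 2.26 Å for C5-C4 and 2.47 Å for N1-C2 at the transition state of the substituted carbon at nitrogen path. How far have these two bonds come? C5-C4 stands at 26% of its change in bond order, and N1-C2 stands at 18% of its change in bond order.

Now turn to the substituted carbon at carbon path, where the saddle point shows lengths of 2.23 Å for C5-C2 and 2.45 Å for N1-C4 at the transition state of the substituted carbon at carbon path. And how far have this pair come? C5-C2 stands at 27% of its change in bond order, and N1-C4 stands at 18% of its change in bond order.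

Where do these saddle points stand along the way from reactants to product? The transition state is early in both paths.

You can now set the two paths side by side. The barrier in electronic energy above the separated molecules at ωB97M-V/def2-TZVP//B3LYP-D3(BJ)/def2-SVP in the gas phase of the substituted carbon at carbon path lies 3.1 kcal/mol below that of the substituted carbon at nitrogen path. The substituted carbon at carbon path is favoured over the substituted carbon at nitrogen path, of the paths computed.

What about the two products? Both rings hold C5 with its methyl and ethyl groups, and they differ in where the methoxy group stands: on the carbon bonded to N1 in one ring, on the carbon bonded to C5 in the other. How do these two rings compare in energy? The reaction energy in electronic energy between the separate, relaxed molecules of the two sides at ωB97M-V/def2-TZVP//B3LYP-D3(BJ)/def2-SVP in the gas phase on the substituted carbon at nitrogen path, -69.5 kcal/mol, is higher than that on the substituted carbon at carbon path, -71.0 kcal/mol.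

The last question for you concerns the barriers at the level that supplied the geometries. The barrier in electronic energy above the separated molecules at B3LYP-D3(BJ)/def2-SVP in the gas phase on the substituted carbon at carbon path, 6.9 kcal/mol, is lower than that on the substituted carbon at nitrogen path, 9.4 kcal/mol.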